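The bonds to be made and broken stand in the labels of `C[C:3](=O)/[C:7](C)=[CH:5]\[C:4](N)=O>>C[C:3](=O)[C:4](N)=O.C[C:7]#[CH:5]`: C3-C4 forms, C4-C5 and C3-C7 break. Sorted by what happens to the bonds, this step stands with steps that start from one molecule, from a public data set, recomputed at one level, in which likewise a carbon-carbon bond forms, two carbon-carbon bonds break and a carbon-carbon double bond becomes a triple bond. The class takes in which changing bonds share an atom and leaves out all else in a structure; in size the members go up to 10 non-hydrogen atoms. The reactant is an open chain in which the carbon-carbon double bond C7-C5 stands between two carbonyl groups. C3 is the ketone carbon of an acetyl group: it bears a methyl group and a doubly bonded oxygen and is joined to C7. C7 bears a methyl group of its own. C5 bears one hydrogen and is joined to C4. C4 is the amide carbon, with a doubly bonded oxygen and an amino group. As drawn, C3 and C4 stand cis across the C7-C5 double bond, and no atom carries a formal charge. At the saddle point C3, C4, C5 and C7 form a ring of four atoms. One product is an alpha-keto amide, new in that the ketone carbon C3 now bears the amide carbon C4 directly. The other product is propyne, in which C7, with its methyl group, and C5, with its hydrogen, are joined by a triple bond. Measured from the minimum at the reactant end of the path, the two barriers share one level, B3LYP-D3(BJ)/def2-SVP, which also gave geometries and harmonic frequencies; the gas counts as ideal, 1 atm, 298.15 K; in this class one molecule passes through the saddle point. From electronic to Gibbs free energy a barrier adds three changes: zero-point energy, thermal enthalpy, and entropy times minus the temperature. This step's barrier goes from 97.0 kcal/mol in electronic energy to 94.9 kcal/mol in free energy: by -2.1 kcal/mol. Four in five of 52 counted steps of the class show a correction from -4.0 kcal/mol to -2.1 kcal/mol, median -3.0 kcal/mol; this step's correction lies at the upper end of that range. On a further step of the class take 3.0 kcal/mol off the electronic barrier and keep a margin of 1.0 kcal/mol: that held in at least four of five counted steps. Here: 97.0 kcal/mol less 3.0 kcal/mol leaves 94.0 kcal/mol, against 94.9 kcal/mol computed: 0.9 kcal/mol apart, inside the margin.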